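The bonds to make and to break are read from `C1CC1[N+:8](=[CH2:6])[O-:1].CS(=O)(=O)[C:4]#[N:5]>>CS(=O)(=O)[C:4]1=[N:5][CH2:6][N:8](C2CC2)[O:1]1`. As drawn, from left to right, this step is a 1,3-dipolar cycloaddition of a nitrone to a nitrile. The nitrone is the left-hand molecule: C6, a methylene end, is doubly bonded to N8, N8 bears a cyclopropyl group and O1, and as drawn N8 carries a positive formal charge and O1 a negative one. The other molecule is the nitrile: C4 and N5 share a triple bond, C4 bears a methylsulfonyl group through sulfur, and N5 is terminal. The product is a single molecule with a five-membered ring, running O1, C4, N5, C6, N8 and back to O1. Two bonds are new in it: C6-N5 joins the methylene end to the nitrile nitrogen, and O1-C4 joins the nitrone oxygen to the nitrile carbon. No bond is gone outright. C6-N8 drops to a single bond, and N5-C4 drops to a double bond, which stands inside the ring. The formal charges on N8 and O1 are absent from the product. Reaction energies are differences between the separate, relaxed molecules of the two sides; both levels are run on one set of geometries, from B3LYP-D3(BJ)/def2-SVP; electronic energies in the gas phase are used throughout. This step's reaction energy reads -33.4 kcal/mol at M06-2X/def2-TZVP and -35.0 kcal/mol at ωB97M-V/def2-TZVP; that is a shift of -1.6 kcal/mol. Over 67 counted steps of this class, the shift has its median at -1.9 kcal/mol; -2.5 kcal/mol to -1.3 kcal/mol holds eight of ten; this step is among those counted and lies inside that span. With a further step of this class in hand, take 1.9 kcal/mol off its reaction energy at M06-2X/def2-TZVP to estimate the one at ωB97M-V/def2-TZVP, allowing 0.6 kcal/mol, as far as that span reaches from the median; that margin is on the change of level alone. Applied to this step, the rule turns -33.4 kcal/mol into -35.3 kcal/mol (less 1.9 kcal/mol); the calculation at ωB97M-V/def2-TZVP has -35.0 kcal/mol, 0.3 kcal/mol away, inside the margin.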